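Start with the groups you can read off the left side of this reaction: `[H]/[N:5]=[N:2]/[CH:3](O)[C:7](=O)OC>>CO[C:7](=O)[NH:5]/[N:2]=[CH:3]/O`. The steps of its class are taken from two public data sets and computed anew: those in which the same pattern of bonds between the same elements forms, breaks and changes in order. What sits at the reacting atoms here? C3 carries a hydroxyl group and one hydrogen, and it has two further neighbours, N2 and C7. C7 is the carbonyl carbon of a methyl ester group, so C3 bears that whole ester group through a carbon-carbon bond. N2 has C3 on one side and N5 on the other, and a double bond joins N2 to N5. What does N5 carry? One hydrogen, and nothing else beyond N2. So you are looking at an open chain of four reacting atoms, N5, N2, C3 and C7, with a hydrogen at the nitrogen end and the ester group at the carbon end.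

Now read across the arrow. Which bonds change? The C7-C3 bond breaks and the N5-C7 bond forms: one bond of each kind. What becomes of the bond between the two nitrogens? N5-N2 drops to a single bond, and C3-N2 rises to a double bond. In the product, N5 bears the ester group and its hydrogen, and C3, with its hydroxyl group and its hydrogen, is doubly bonded to N2. The carbonyl oxygen and the methoxy group stay on C7 throughout. And at the saddle point? There the reacting atoms N5, N2, C3 and C7 form a ring of four atoms.

Geometries from B3LYP-D3(BJ)/def2-SVP; on them electronic energies in the gas phase, barriers from the minimum at the reactant end of the path. Between M06-2X/def2-TZVP and ωB97M-V/def2-TZVP this step's barrier moves by -0.7 kcal/mol: from 57.6 kcal/mol to 56.9 kcal/mol. In its class, 30 steps computed alike, the same change comes to -0.2 kcal/mol in the median and to between -0.7 kcal/mol and +0.5 kcal/mol in eight of ten: this step lies at the lower edge of that span. Between M06-2X/def2-TZVP and ωB97M-V/def2-TZVP the class's median move is small, -0.2 kcal/mol: on a next step of this class computed alike it is the allowance that counts: 0.7 kcal/mol around the barrier at M06-2X/def2-TZVP with the median added, as in eight of ten or more of these steps. This step's own sum, 57.4 kcal/mol, misses its barrier at ωB97M-V/def2-TZVP by 0.5 kcal/mol: within the allowance; with nothing added the two barriers lie 0.7 kcal/mol apart; this step is itself among the 30 steps counted.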